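Begin with what the forecaster could see: the structures, the bonds that change, the level, the medium and the questions asked. What could it not see? Any number from the calculation. You have the same view of the step here:

`C1C(CCC1)C[C@H](n1cc(nc1)C(F)(F)F)C(=O)N(C[CH:9]=[CH2:7])c1[c:8][n:3]c(C(O)=O)cn1>>C1(C[C@H](n2cnc(c2)C(F)(F)F)C(=O)N2C[CH:9][CH2:7][c:8]3c2ncc([n:3]3)C(O)=O)CCCC1`

What happens here is a closure of a six-membered ring by an aryl radical onto an allyl group.

Read the drawing with me. In the reactant, C8 carries the radical and is bonded to N3 and to the ring carbon that bears the amide nitrogen. The allyl group on that nitrogen has its double bond between C9 and C7. In the product, C7-C8 forms, C7-C9 becomes single, and C9 carries the radical. So you face two questions: how high is the barrier, and how long is C7-C8 in the transition state?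

What would you say from the drawing alone? The forecaster reasoned that a radical at C8 on this electron-poor ring would be very reactive. It reasoned that trading a carbon-carbon pi bond for a strong new bond to the ring would release much energy, and that the transition state would be early. The forecaster judged that the tether would add a penalty to the cost of the same addition between two separate molecules. The tether should have to bring C7 over the radical orbital, while the amide nitrogen should want to stay conjugated with its carbonyl group. The forecaster therefore expected a barrier somewhat above that of the intermolecular addition. For the forming bond it expected a long distance, typical of an early addition by a reactive carbon radical. It assumed that the tether would do little to change this.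

Now to the calculation. Before any energy, note the setting: gas-phase electronic energy, with barriers counted from the minimum at the start of the path. OrbMol v2 (a neural network potential) provided structures and energies.

What is the barrier, then? For this step the calculation returns a 6.3 kcal/mol barrier. The blind forecast of 7.0 kcal/mol for the barrier ended up 0.7 kcal/mol too high. The same step has a reaction energy that comes to -37.1 kcal/mol from start to end of the path. The barrier belongs to one starting conformer.

What about the bonds? Take the allyl double bond, picture by picture: the optimised structures have C7-C9 of length 1.32 Å at the reactant end, C7-C9 at 1.35 Å at the saddle and C7-C9 at 1.49 Å in the path's last minimum. In the ring, the bond to the radical carbon shows N3-C8 measuring 1.26 Å at the path's reactant end, N3-C8 at 1.28 Å at the transition state and N3-C8 at 1.31 Å at the end of the path. Then comes the new bond, with C7-C8 of length 1.50 Å at the path's end and C7-C8 at 2.28 Å at the transition state. The guess of 2.30 Å for C7-C8 came out 0.02 Å too long. The potential approximates ωB97M-V/def2-TZVPD.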